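`[BH3-:8][NH3+:4].Clc1ccccc1[CH:5]=[O:9]`

Start with what the drawings alone allow. In `[O:9]=[CH:5]c1ccccc1Cl` a chlorine stands on the ring carbon next to the one bearing C5. In `[O:9]=[CH:5]c1cccc(F)c1` there is a fluorine instead, one ring position further out. Neither halogen sits on a reacting atom. The reacting atoms are C5 and O9 of the aldehyde, and B8, N4, H8 and H4 of `[BH3-:8][NH3+:4]`. Two bonds form, H8-C5 and H4-O9, and two break, B8-H8 and H4-N4. C5-O9 drops to a single bond.

What should a halogen on that ring do to the barrier? Before any number, the only guide is a forecaster who saw the structures alone. The forecaster reasoned that the barrier should depend chiefly on how electrophilic C5 is. Either halogen should pull on that carbon by induction. The forecaster expected the closer chlorine to pull harder and to offer a weak stabilising contact to the partly protonated nitrogen. An ortho group might also twist the carbonyl out of the ring plane, and the forecaster judged that this would do the barrier no harm. The meta fluorine was expected to give a more distant pull with no such contact. The forecaster concluded that the 2-chlorophenyl member would have the lower barrier, by a margin it named in advance.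

The level is ωB97M-V/def2-TZVP//B3LYP-D3(BJ)/def2-SVP in the gas phase and the energies are given in electronic energy, unless something else is named; a barrier is counted from the separated molecules. The blind forecast that the 2-chlorophenyl member would have the lower barrier holds: the barrier in electronic energy above the separated molecules at ωB97M-V/def2-TZVP//B3LYP-D3(BJ)/def2-SVP in the gas phase for the 3-fluorophenyl member, 6.1 kcal/mol, is higher than that for the 2-chlorophenyl member, 4.3 kcal/mol. On the size of the gap, the blind forecast of 1.2 kcal/mol for the gap by which the 2-chlorophenyl member would lie below the other, both barriers taken in electronic energy above the separated molecules at ωB97M-V/def2-TZVP//B3LYP-D3(BJ)/def2-SVP in the gas phase, came out 0.6 kcal/mol too small, which counts as a hit. Measured across the pair, the barrier in electronic energy above the separated molecules at ωB97M-V/def2-TZVP//B3LYP-D3(BJ)/def2-SVP in the gas phase of the 2-chlorophenyl member lies 1.8 kcal/mol below that of the 3-fluorophenyl member.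

What has to be known next is how each transition state is built. By bond order is meant the Wiberg bond order in the IAO basis, at B3LYP-D3(BJ)/def2-SVP. Where on the path do these structures stand? The transition state is early in both members.

The ring that carries the halogen is joined to C5. The transfer to ask about next is the one that ends there, H8 moving from B8 to C5. Does one of its two bonds run in front of the other? At the transition state of the 2-chlorophenyl member, B8-H8 and H8-C5 are about equally far along, and at the transition state of the 3-fluorophenyl member, B8-H8 and H8-C5 are about equally far along.

Then H4, on its way from N4 to O9: what of its two bonds? H4-O9 and H4-N4 are about equally far along at the transition state of the 2-chlorophenyl member, and at the transition state of the 3-fluorophenyl member, H4-O9 and H4-N4 are about equally far along.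

Do the two transfers stand level with each other? At the transition state of the 2-chlorophenyl member, H4-O9 is less advanced than B8-H8, and at the transition state of the 2-chlorophenyl member, H4-N4 is less advanced than B8-H8. Turning to the 3-fluorophenyl member, at the transition state of the 3-fluorophenyl member, H4-O9 is less advanced than B8-H8, and at the transition state of the 3-fluorophenyl member, H4-N4 is less advanced than B8-H8.

How long are these four bonds, and how far has each come, member by member? The two members are about the same in the H4-O9 distance, the H8-C5 distance, the H4-N4 distance, the B8-H8 distance, the share of its change in bond order that H4-O9 has made, the share of its change in bond order that H8-C5 has made, the share of its change in bond order that H4-N4 has made and the share of its change in bond order that B8-H8 has made, all at the transition state.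

Where does the step end once both hydrogens have arrived? The reaction energy in electronic energy between the separate, relaxed molecules of the two sides at ωB97M-V/def2-TZVP//B3LYP-D3(BJ)/def2-SVP in the gas phase for the 3-fluorophenyl member, -21.3 kcal/mol, is higher than that for the 2-chlorophenyl member, -22.9 kcal/mol.

One last question: how far does the result hang on the level used for the energies? The barrier in electronic energy above the separated molecules at B3LYP-D3(BJ)/def2-SVP in the gas phase for the 3-fluorophenyl member, 0.8 kcal/mol, is higher than that for the 2-chlorophenyl member, -0.9 kcal/mol.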